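Start with the reaction as drawn: `[cH:11]1[cH:2][cH:7][n:8][n:9][cH:1]1.N#CC[CH:6]=[CH2:4]>>N#CC[C@H:6]1[C@@H:1]2[CH:11]=[CH:2][C@@H:7]([N:8]=[N:9]2)[CH2:4]1`. In the six-membered ring, C1 stands next to N9 and C7 stands next to N8, and each of these two carbons carries one hydrogen. On the open-chain partner, C4 is a bare methylene end. C6 carries a methylene group, and that group carries the cyano group, so the cyano group sits one carbon away from the double bond. The step drawn here, read from left to right, is a Diels-Alder reaction of an azine with an alkene or allene. C1-C6 forms and C7-C4 forms. C4-C6 drops to a single bond, while C11-C2 and N8-N9 each rise to a double bond.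

The forecaster reasoned that the methylene spacer would keep the cyano group out of conjugation with the alkene. It judged that the alkene would behave as an essentially unactivated terminal olefin. The forecaster argued that the intact ring would have to give up its delocalization in the transition state. It concluded that both features should push the barrier up. The forecaster reasoned that two new single bonds replacing two pi bonds should release energy, but that the lost delocalization should claw back a large part of that gain. The net step was expected to run downhill.

From here on, energies are given in electronic energy at ωB97M-V/def2-TZVP//B3LYP-D3(BJ)/def2-SVP in the gas phase and a barrier is counted from the separated molecules, unless something else is named. The calculation finds a barrier of 25.5 kcal/mol above the separated molecules, in electronic energy at ωB97M-V/def2-TZVP//B3LYP-D3(BJ)/def2-SVP in the gas phase. On the height of this climb, the blind forecast of 32.0 kcal/mol for the barrier in electronic energy above the separated molecules at ωB97M-V/def2-TZVP//B3LYP-D3(BJ)/def2-SVP in the gas phase proved 6.5 kcal/mol too high.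

Now for the other kinds of energy at the same saddle point. Zero-point energy comes next, with a barrier of 27.1 kcal/mol above the separated molecules, in electronic energy with zero-point energy at ωB97M-V/def2-TZVP//B3LYP-D3(BJ)/def2-SVP in the gas phase. Enthalpy brings a barrier of 26.2 kcal/mol above the separated molecules, in enthalpy at ωB97M-V/def2-TZVP//B3LYP-D3(BJ)/def2-SVP in the gas phase. The free energy of activation is the free-energy difference between the saddle point and the separated starting molecules, the quantity that enters a rate expression. The harmonic treatment yields a barrier of 39.9 kcal/mol above the separated molecules, in free energy (harmonic, 1 atm) at ωB97M-V/def2-TZVP//B3LYP-D3(BJ)/def2-SVP in the gas phase. A different standard state gives a barrier of 38.1 kcal/mol above the separated molecules, in free energy (harmonic, 1 M) at ωB97M-V/def2-TZVP//B3LYP-D3(BJ)/def2-SVP in the gas phase. The treatment of low modes gives a barrier of 40.4 kcal/mol above the separated molecules, in free energy (low modes after Grimme, 1 atm) at ωB97M-V/def2-TZVP//B3LYP-D3(BJ)/def2-SVP in the gas phase, and the same treatment at the other standard state gives a barrier of 38.5 kcal/mol above the separated molecules, in free energy (low modes after Grimme, 1 M) at ωB97M-V/def2-TZVP//B3LYP-D3(BJ)/def2-SVP in the gas phase.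

Turning to the method, keeping the structures of the saddle point and of the minima on both sides as B3LYP-D3(BJ)/def2-SVP gave them, the barrier in electronic energy above the separated molecules in the gas phase is 22.5 kcal/mol at B3LYP-D3(BJ)/def2-SVP, 31.0 kcal/mol at B3LYP/6-31G(d), 18.7 kcal/mol at PBE0-D3(BJ)/def2-SVP and 25.5 kcal/mol at ωB97M-V/def2-TZVP. Two of these methods can be set against the one that made the geometries. With B3LYP-D3(BJ)/def2-SVP as the reference, B3LYP/6-31G(d)//B3LYP-D3(BJ)/def2-SVP gives a barrier, counted from the separated molecules, that is 8.5 kcal/mol higher, in electronic energy in the gas phase. Likewise, with B3LYP-D3(BJ)/def2-SVP as the reference, PBE0-D3(BJ)/def2-SVP//B3LYP-D3(BJ)/def2-SVP gives a barrier, counted from the separated molecules, that is 3.8 kcal/mol lower, in electronic energy in the gas phase.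

The continuum models come in at the end of the list. At B3LYP-D3(BJ)/def2-SVP, in electronic energy, a conductor-like polarizable continuum model of acetonitrile in place of the gas phase raises the barrier, counted from the separated molecules, by 2.0 kcal/mol. Likewise, at B3LYP-D3(BJ)/def2-SVP, in electronic energy, the SMD (solvation model based on density) continuum model of acetonitrile in place of the gas phase raises the barrier, counted from the separated molecules, by 1.8 kcal/mol. For the third model, at B3LYP-D3(BJ)/def2-SVP, in electronic energy, the SMD (solvation model based on density) continuum model of toluene in place of the gas phase raises the barrier, counted from the separated molecules, by 1.4 kcal/mol.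

Where does the step lead? The step has a reaction energy that comes to -13.6 kcal/mol between the separate, relaxed molecules of the two sides, in electronic energy at ωB97M-V/def2-TZVP//B3LYP-D3(BJ)/def2-SVP in the gas phase. The path has a reaction energy that comes to -7.2 kcal/mol between the minima at the two ends of the path, in electronic energy at ωB97M-V/def2-TZVP//B3LYP-D3(BJ)/def2-SVP in the gas phase. The geometry's own method shows a reaction energy that comes to -1.0 kcal/mol between the minima at the two ends of the path, in electronic energy at B3LYP-D3(BJ)/def2-SVP in the gas phase. The blind forecast of -12.0 kcal/mol for the reaction energy in electronic energy between the separate, relaxed molecules of the two sides at ωB97M-V/def2-TZVP//B3LYP-D3(BJ)/def2-SVP in the gas phase proved 1.6 kcal/mol too high, which counts as a hit.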